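Before any number is asked for, what do the drawings alone tell? The diene `FC(F)(F)[C:8]([CH:9]=[CH2:1])=[CH2:3]` has two unsubstituted methylene ends, C1 and C3. Its inner carbon C8 bears the trifluoromethyl group, while C9 bears only a hydrogen. In the partner `CN1C(=O)[CH:2]=[CH:6]C1=O`, a ring of five atoms, C2 and C6 are joined by a double bond, and each of them sits next to an imide carbonyl group. The product is `CN1C(=O)[C@@H:2]2[CH2:1][CH:9]=[C:8](C(F)(F)F)[CH2:3][C@@H:6]2C1=O`. To get there, C1-C2 forms and C3-C6 forms. C1-C9, C8-C3 and C2-C6 each drop to a single bond, and C9-C8 rises to a double bond. At the transition state the reacting atoms make a ring of six atoms.

Where, then, is the fork? Both paths change the very same bonds and arrive at the same drawn product. They go by the names endo and exo, after the shape of the transition state.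

What would one say without a calculation? The forecaster reasoned that an endo arrangement would bring the imide carbonyl groups close to the inner diene carbons, and it expected a stabilising contact from that. It thought that the trifluoromethyl group on C8 would stand clear of both new bonds. The forecaster argued that the exo arrangement would give up that contact and should get nothing worth naming in return. The forecaster expected that the endo path would have the lower barrier, by a small gap.

Any check needs a convention for the energies: what follows is electronic energy at ωB97M-V/def2-TZVP on geometries from B3LYP-D3(BJ)/def2-SVP in the gas phase wherever nothing else is named, with each barrier counted from the separated molecules. On the order of the two paths, the blind forecast that the endo path would have the lower barrier holds: the barrier in electronic energy above the separated molecules at ωB97M-V/def2-TZVP//B3LYP-D3(BJ)/def2-SVP in the gas phase on the endo path, 11.0 kcal/mol, is lower than that on the exo path, 13.9 kcal/mol. As to the size of the gap, the blind forecast of 1.5 kcal/mol for the gap by which the endo path would lie below the other, both barriers taken in electronic energy above the separated molecules at ωB97M-V/def2-TZVP//B3LYP-D3(BJ)/def2-SVP in the gas phase, came out 1.4 kcal/mol too small, which counts as a hit.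

What has to be known next is what each saddle point looks like. The optimised endo structure has C1-C2 at 2.29 Å and C3-C6 at 2.28 Å at the endo transition state. The exo structure shows C1-C2 at 2.33 Å and C3-C6 at 2.27 Å at the exo transition state. Lengths alone do not tell how far a bond has come, and for that a second convention is needed: by bond order is meant the Wiberg bond order in the IAO basis, at B3LYP-D3(BJ)/def2-SVP. On the endo side, C3-C6 and C1-C2 are about equally far along at the endo transition state. Likewise, at the exo transition state, C3-C6 and C1-C2 are about equally far along. And where on the way from reactants to product do the saddle points lie? In the calculation, the transition state is early in both paths.

Which features do the two saddle points share? Side by side, the two paths are about the same in the C3-C6 distance, the share of its change in bond order that C1-C2 has made and the share of its change in bond order that C3-C6 has made, all at the transition state. What differs? For the other new bond, C1-C2 at the endo transition state, 2.29 Å, is shorter than that bond at the exo transition state, 2.33 Å.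

Does the end of each path tell the two apart as well? There, the reaction energy in electronic energy between the separate, relaxed molecules of the two sides at ωB97M-V/def2-TZVP//B3LYP-D3(BJ)/def2-SVP in the gas phase on the endo path, -53.9 kcal/mol, is lower than that on the exo path, -52.1 kcal/mol.

Does the order of the barriers hang on the level at which the energies are taken? At the geometry's own level, the barrier in electronic energy above the separated molecules at B3LYP-D3(BJ)/def2-SVP in the gas phase on the exo path, 7.1 kcal/mol, is higher than that on the endo path, 3.5 kcal/mol.

What remains is the verdict from the common zero. Computed, the barrier in electronic energy above the separated molecules at ωB97M-V/def2-TZVP//B3LYP-D3(BJ)/def2-SVP in the gas phase of the exo path lies 2.9 kcal/mol above that of the endo path. With that gap in hand, the endo path is favoured over the exo path, of the paths computed.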